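`[CH:2]#[N+:8][S-:4].FC(F)(F)/[N:6]=[CH:5]/c1ccccc1>>FC(F)(F)[N:6]1[CH:2]=[N:8][S:4][C@H:5]1c1ccccc1`

`C[C:2]#[N+:8][S-:4].FC(F)(F)/[N:6]=[CH:5]/c1ccccc1>>C[C:2]1=[N:8][S:4][C@@H:5](c2ccccc2)[N:6]1C(F)(F)F`

Taken from left to right as drawn, the one reaction is a 1,3-dipolar cycloaddition of a nitrile sulfide to an imine and so is the other.

Both members start from the same imine on the left-hand side: N6 is double-bonded to C5, the trifluoromethyl group sits on N6, and C5 carries a phenyl ring and a hydrogen. Its partner on that side is a nitrile sulfide, a chain of three atoms, C2, N8 and S4, with C2 triple-bonded to N8, a formal plus charge on N8 and a formal minus charge on S4.

The right-hand side of each reaction is one molecule, a five-membered ring of N6, C2, N8, S4 and C5, with no formal charges left. Two bonds are new there: C2-N6 forms and S4-C5 forms. The triple bond C2-N8 is drawn double on the right-hand side, and N6-C5 drops to a single bond. C5 stands as a stereocentre in each product.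

The one group that changes from member to member sits on C2: a hydrogen in the hydrogen member, a methyl group in the methyl member. C2 is an atom whose bonds change, so the group stands directly on a reacting atom. On the left-hand side it sits at the carbon end of the nitrile sulfide chain, and on the right-hand side it sits on the ring carbon between N6 and N8. The methyl carbon itself takes part in neither new bond.

One definition serves both members: right-hand side less left-hand side, taken between the separate, relaxed molecules of the two sides; which member has the lower, that is the more negative, reaction energy is said only for differences above 1.0 kcal/mol; only the medium changes; the reaction energies stay electronic and at B3LYP-D3(BJ)/def2-SVP; in the solvent model no structure is relaxed again: reactants and products stand as optimised in the gas phase.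

The reaction energies in the gas phase are -38.8 kcal/mol (the hydrogen member) and -35.8 kcal/mol (the methyl member), so that the hydrogen member lies 3.0 kcal/mol lower.

For the reaction energy in a conductor-like polarizable continuum model of toluene the calculation returns -36.9 kcal/mol for the hydrogen member and -33.0 kcal/mol for the methyl member; the hydrogen member's reaction energy is the lower of the two, by 3.9 kcal/mol.

The difference, the methyl member's reaction energy less the hydrogen member's, is what a formal exchange would cost or give: the methyl member's reaction forwards together with the hydrogen member's backwards.

The shifts from the gas phase to the conductor-like model of toluene are +1.9 kcal/mol (the hydrogen member) and +2.8 kcal/mol (the methyl member); that takes the difference from +3.0 kcal/mol to +3.9 kcal/mol: a change of 0.9 kcal/mol.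

For 67 pairs from 56 reactions of the class, the median sizes are 1.3 kcal/mol for the shift of a reaction energy and 0.9 kcal/mol for the change of a difference; in eight pairs out of ten the change stays at 1.2 kcal/mol or less; a lower member can be named in the gas phase in 51 pairs: in the conductor-like model of toluene the same member is lower in 50, the other in none, and the call is too close in 1; this pair was itself counted.

On a further pair from this class, take the difference in the conductor-like model of toluene to be its value in the gas phase: within 1.2 kcal/mol of that value eight times out of ten; of the 51 ranked pairs the ranking survives in 50; single reaction energies are shifted more, but less than twice as much: 1.3 kcal/mol against 0.9 kcal/mol in the median; the accuracy of the continuum model is not what these counts test.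

In this pair the difference changes by 0.9 kcal/mol, within the rule's 1.2 kcal/mol; the hydrogen member stays the lower member, in the gas phase and in the conductor-like model of toluene.

How often such an estimate holds was counted on some computed cases of the class; for further cases it may hold less often.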